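What could the forecaster see? It had the two structures, the bonds that change, the level and the medium. What could it not see? Any number from the calculation. The step as drawn is `CO/C=C/[CH:5]=[CH:6]\[CH:2]=[C:1](\OC)[CH3:8]>>CO/C=C/[CH2:5]/[CH:6]=[CH:2]\[C:1](OC)=[CH2:8]`. As drawn, from left to right, this step is a [1,5]-sigmatropic hydrogen shift.

Read the drawing atom by atom. H8 is bonded to the methyl carbon C8, and C8 is attached to C1. C1 carries a methoxy group and is joined to C2 by a double bond. C2 is joined to C6 by a single bond, and C6-C5 is drawn double. H8-C8 breaks and H8-C5 forms. C8-C1 rises to a double bond, C1-C2 drops to a single bond, C2-C6 rises to a double bond and C6-C5 drops to a single bond.

The forecaster pictured H8 shared roughly equally between C8 and C5 in a cyclic transition state. It reasoned that the methoxy group on C1 should lower the barrier a little. It also reasoned that the step should break the conjugation of the reactant and should cost energy. The forecaster concluded that these two effects would nearly offset each other in the barrier. Both partial bonds were expected to be strongly stretched and close to one another. The forecaster reasoned that H8 would tend to stay partly on the saturated carbon C8, which should leave H8-C8 marginally the shorter of the two. The transition state should be central.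

Each of those claims needs its own check, and the geometry comes first. How stretched are the two bonds? A baseline comes from the two ends of the path: an H8-C8 distance of 1.10 Å at the reactant end of the path and an H8-C5 distance of 1.10 Å at the product end of the path. The optimised structure has an H8-C5 distance of 1.40 Å at the transition state. The forecast of 1.42 Å for H8-C5 came out 0.02 Å too long, which counts as a hit. Beside it stands an H8-C8 distance of 1.48 Å. The forecast of 1.40 Å for H8-C8 came out 0.08 Å too short, which counts as a hit. Which of the two is stretched further? H8-C8 at the transition state, 1.48 Å, is longer than H8-C5, 1.40 Å. The forecaster's guess that H8-C8 would be marginally the shorter of the two does not hold.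

Next, what does the step cost? Barriers are counted from the reactant at its lowest located minimum; unless something else is named they are given in electronic energy, in the gas phase, at PBE0-D3(BJ)/def2-TZVP//B3LYP-D3(BJ)/def2-SVP. For the step as a whole, the calculation arrives at a reaction energy of 11.5 kcal/mol in electronic energy between the separate, relaxed molecules of the two sides at PBE0-D3(BJ)/def2-TZVP//B3LYP-D3(BJ)/def2-SVP in the gas phase. And how high is the climb to the transition state? The answer is a barrier in electronic energy above the reactant at its lowest located minimum at PBE0-D3(BJ)/def2-TZVP//B3LYP-D3(BJ)/def2-SVP in the gas phase that comes to 45.1 kcal/mol. The blind forecast of 33.0 kcal/mol for the barrier in electronic energy above the reactant at its lowest located minimum at PBE0-D3(BJ)/def2-TZVP//B3LYP-D3(BJ)/def2-SVP in the gas phase came out 12.1 kcal/mol too low.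

Distances alone leave a question open: how much bond is present in each link? To answer it, by bond order is meant the Wiberg bond order in the IAO basis, by charge the IAO charge, at B3LYP-D3(BJ)/def2-SVP. The migrating hydrogen shows H8-C5 with a bond order of 0.47 at the transition state and H8-C8 with a bond order of 0.43. Toward C8 the backbone has C8-C1 with a bond order of 1.36 and C1-C2 with a bond order of 1.32. Toward C5 it has C2-C6 with a bond order of 1.53 and C6-C5 with a bond order of 1.27.

Does H8 carry charge across with it? Side by side stand H8 with a charge of 0.15 e at the reactant end of the path and H8 with a charge of 0.15 e at the transition state. For the carbon giving it up, the pair is C8 with a charge of -0.39 e at the reactant end of the path and C8 with a charge of -0.38 e at the transition state. For the carbon receiving it, the pair is C5 with a charge of -0.14 e at the reactant end of the path and C5 with a charge of -0.22 e at the transition state.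

What remains is the course of the path and the position of the transition state on it. Along the path the bonds change in one stage, and along the path H8-C8 and H8-C5 change together. How far has each bond come? H8-C5 has covered 51% of the way to its product bond order at the transition state, and H8-C8 has covered 55% of the way to its product bond order. At the transition state, H8-C8 and H8-C5 are about equally far along. On average the two forming and breaking bonds stand at 53% of their change in bond order at the transition state. The blind forecast that the transition state would be central holds: this is a central transition state.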